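Question: how high is the barrier for the endo addition of `[cH:8]1[cH:9][cH:4]o[cH:7]1` to `CO/[CH:2]=[CH:1]/[N+](=O)[O-]`, and how does the quoted number depend on the level of theory?

Read the structures as drawn. In the five-membered ring, C4 and C7 both sit next to the ring oxygen, and C9 and C8 lie between them. In the alkene, C2 bears the methoxy group and C1 bears the nitro group. C4-C2 forms and C7-C1 forms, and the product is `CO[C@H:2]1[C@H:1]([N+](=O)[O-])[C@@H:7]2[CH:8]=[CH:9][C@H:4]1O2`. C9-C8 rises to a double bond, while C2-C1 drops to a single bond. At the saddle point the reacting atoms make a ring of six atoms.

The forecaster reasoned that the only cost would be the lost stabilisation of the ring and the lost alkene double bond, repaid by the new single bonds, mistakenly leaving out the ring's net loss of a π bond and the strain of the bridged product. It reasoned that the nitro group should help the addition, but that the methoxy group should cancel part of this help by stabilising the starting alkene. The forecaster judged the ring a reluctant partner, so it expected a raised barrier and a limited release of energy.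

Now the convention: barriers are counted from the separated molecules; unless something else is named they are given in electronic energy, in the gas phase, at ωB97M-V/def2-TZVP//B3LYP-D3(BJ)/def2-SVP. For this saddle point the calculation gives a 24.0 kcal/mol barrier in electronic energy above the separated molecules at ωB97M-V/def2-TZVP//B3LYP-D3(BJ)/def2-SVP in the gas phase. On the height of the climb, the blind forecast of 20.0 kcal/mol for the barrier in electronic energy above the separated molecules at ωB97M-V/def2-TZVP//B3LYP-D3(BJ)/def2-SVP in the gas phase lies 4.0 kcal/mol under the calculated value. The two sides of the reaction are separated by a reaction energy of -10.2 kcal/mol in electronic energy between the separate, relaxed molecules of the two sides at ωB97M-V/def2-TZVP//B3LYP-D3(BJ)/def2-SVP in the gas phase. The blind forecast of -13.0 kcal/mol for the reaction energy in electronic energy between the separate, relaxed molecules of the two sides at ωB97M-V/def2-TZVP//B3LYP-D3(BJ)/def2-SVP in the gas phase lies 2.8 kcal/mol under the calculated value.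

What remains is the level of theory: with the saddle point and the minima on both sides kept as optimised at B3LYP-D3(BJ)/def2-SVP, the barrier in electronic energy above the separated molecules in the gas phase comes to 20.6 kcal/mol at B3LYP-D3(BJ)/def2-SVP, 21.2 kcal/mol at M06-2X/6-311+G(d,p), 16.9 kcal/mol at PBE0-D3(BJ)/def2-SVP, 23.7 kcal/mol at ωB97X-D/6-311+G(d,p) and 24.0 kcal/mol at ωB97M-V/def2-TZVP. Each shift is counted against the level of the geometry. To begin, in electronic energy in the gas phase, the change from B3LYP-D3(BJ)/def2-SVP to M06-2X/6-311+G(d,p)//B3LYP-D3(BJ)/def2-SVP moves the barrier, counted from the separated molecules, by 0.6 kcal/mol, which counts as about the same. Next, in electronic energy in the gas phase, the change from B3LYP-D3(BJ)/def2-SVP to PBE0-D3(BJ)/def2-SVP//B3LYP-D3(BJ)/def2-SVP lowers the barrier, counted from the separated molecules, by 3.7 kcal/mol. Finally, in electronic energy in the gas phase, the change from B3LYP-D3(BJ)/def2-SVP to ωB97X-D/6-311+G(d,p)//B3LYP-D3(BJ)/def2-SVP raises the barrier, counted from the separated molecules, by 3.1 kcal/mol.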